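A: How high is the barrier of this step, and how many numbers can it have?

B: Start with the bonds. In `COC(=O)C[N:1]=[N+:2]=[N-:8].COC(=O)[C:3]#[N:9]>>COC(=O)C[n:1]1[n:2][n:8][n:9][c:3]1C(=O)OC` two bonds have to form, N1-C3 and N8-N9, and none is drawn as breaking outright. N1 is the azide nitrogen that bears the methylene group, and N8 is the terminal nitrogen of the azide. C3 is the cyano carbon that carries the ester group, and N9 is the cyano nitrogen. The azide's N2-N8 link and the cyano group's C3-N9 link stay in place as ring bonds. The product `COC(=O)Cn1nnnc1C(=O)OC` holds a five-membered ring of four nitrogen atoms and one carbon atom, with one ester group on that carbon and the other on the methylene group at nitrogen.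

As drawn, from left to right, this step is a 1,3-dipolar cycloaddition of an organic azide to a cyano group.

How high does the saddle point on the way to that ring stand? Does its height move with the kind of energy, or with the level of theory?

To begin, here the level is ωB97M-V/def2-TZVP//B3LYP-D3(BJ)/def2-SVP in the gas phase, energies are told in electronic energy and a barrier is measured from the separated molecules, save where something else is named. The calculation finds a barrier that comes to 20.6 kcal/mol above the separated molecules, in electronic energy at ωB97M-V/def2-TZVP//B3LYP-D3(BJ)/def2-SVP in the gas phase.

Now walk along the kinds of energy. With the zero-point energy in the count we have a barrier that comes to 21.7 kcal/mol above the separated molecules, in electronic energy with zero-point energy at ωB97M-V/def2-TZVP//B3LYP-D3(BJ)/def2-SVP in the gas phase. Enthalpy is the next stop, with a barrier that comes to 21.1 kcal/mol above the separated molecules, in enthalpy at ωB97M-V/def2-TZVP//B3LYP-D3(BJ)/def2-SVP in the gas phase. Free energy is the next kind, and the harmonic treatment gives a barrier that comes to 34.9 kcal/mol above the separated molecules, in free energy (harmonic, 1 atm) at ωB97M-V/def2-TZVP//B3LYP-D3(BJ)/def2-SVP in the gas phase. The treatment of the low modes changes the entry to a barrier that comes to 35.7 kcal/mol above the separated molecules, in free energy (low modes after Grimme, 1 atm) at ωB97M-V/def2-TZVP//B3LYP-D3(BJ)/def2-SVP in the gas phase.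

The standard state comes next. A free energy for dissolved molecules is quoted at a standard state, a fixed reference concentration on the molar scale in place of a fixed gas pressure. The harmonic treatment on that reference has a barrier that comes to 33.0 kcal/mol above the separated molecules, in free energy (harmonic, 1 M) at ωB97M-V/def2-TZVP//B3LYP-D3(BJ)/def2-SVP in the gas phase. The low-mode treatment on the same reference has a barrier that comes to 33.8 kcal/mol above the separated molecules, in free energy (low modes after Grimme, 1 M) at ωB97M-V/def2-TZVP//B3LYP-D3(BJ)/def2-SVP in the gas phase.

Now keep the geometries and change the level of theory. Level after level on the same structures (the saddle point and the minima on both sides, from B3LYP-D3(BJ)/def2-SVP), the barrier in electronic energy above the separated molecules in the gas phase reads 13.8 kcal/mol at B3LYP-D3(BJ)/def2-SVP, 20.4 kcal/mol at M06-2X/6-311+G(d,p), 17.9 kcal/mol at M06-2X/6-31G(d), 23.5 kcal/mol at M06-2X/def2-TZVP and 20.6 kcal/mol at ωB97M-V/def2-TZVP.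

Each entry can also be read against the level of the geometries. To start, going from B3LYP-D3(BJ)/def2-SVP to M06-2X/6-31G(d)//B3LYP-D3(BJ)/def2-SVP, in electronic energy in the gas phase, raises the barrier, counted from the separated molecules, by 4.1 kcal/mol. Then, going from B3LYP-D3(BJ)/def2-SVP to M06-2X/6-311+G(d,p)//B3LYP-D3(BJ)/def2-SVP, in electronic energy in the gas phase, raises the barrier, counted from the separated molecules, by 6.6 kcal/mol. And finally, going from B3LYP-D3(BJ)/def2-SVP to M06-2X/def2-TZVP//B3LYP-D3(BJ)/def2-SVP, in electronic energy in the gas phase, raises the barrier, counted from the separated molecules, by 9.7 kcal/mol.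

That leaves the place where the step leads. The geometry's own level has a reaction energy of -29.4 kcal/mol between the minima at the two ends of the path, in electronic energy at B3LYP-D3(BJ)/def2-SVP in the gas phase. The step has a reaction energy of -32.9 kcal/mol between the minima at the two ends of the path, in electronic energy at ωB97M-V/def2-TZVP//B3LYP-D3(BJ)/def2-SVP in the gas phase.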